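What sits at the reacting atoms? The reaction as drawn is `[F:4][C:6][F:9].CC(C)(C1CCC1)[C:7]#[CH:3]>>CC(C)(C1CCC1)[C:7]1=[CH:3][C@@:6]1([F:4])[F:9]`. In `[F:4][C:6][F:9]`, the carbon C6 carries two fluorines, F4 and F9. In `[CH:3]#[C:7]C(C)(C)C1CCC1`, the alkyne carbon C3 is the terminal one and bears a single hydrogen. Its partner C7 bears a quaternary carbon, and that carbon carries two methyl groups and a cyclobutyl ring.

The step drawn here, read from left to right, is an addition of a singlet carbene to an alkyne (a cyclopropene forms).

Which bonds change? C6-C3 forms, and C6-C7 forms. C3-C7, the triple bond of the alkyne, drops to a double bond.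

What is new in the product? The product `CC(C)([C:7]1=[CH:3][C:6]1([F:4])[F:9])C1CCC1` holds a new three-membered ring with a double bond in it. C6 is the ring carbon with both fluorines, C3 is a ring carbon bearing its hydrogen, and C7 is a ring carbon bearing the quaternary carbon.

The two barriers told here count from the separated molecules; in this class two molecules meet at the saddle point; all at B3LYP-D3(BJ)/def2-SVP in the gas phase, the geometries and harmonic frequencies too. Zero-point energy is what a molecule's vibrations keep at absolute zero; a barrier takes in its change from starting point to saddle point. A correction of +0.6 kcal/mol leads from this step's barrier of 5.5 kcal/mol in electronic energy to 6.1 kcal/mol with zero-point energy. Four in five of 94 counted steps of the class show a correction from +0.6 kcal/mol to +0.9 kcal/mol, median +0.8 kcal/mol; this step's correction lies at the lower end of that range. The rule to carry over: electronic barrier plus 0.8 kcal/mol gives the barrier with zero-point energy, within 0.2 kcal/mol for at least four in five counted steps. Here: 5.5 kcal/mol plus 0.8 kcal/mol makes 6.3 kcal/mol, against 6.1 kcal/mol computed: 0.2 kcal/mol apart, inside the margin.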